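Look at the ring in `C[C@H:2]1[C:7](=O)[NH:9][C@@H:8]1O` with me and read off what sits on each reacting atom. Four atoms make up the ring: C2, C7, N9 and C8. C2 carries a methyl group. C7 carries the carbonyl oxygen and is bonded to N9, so this is a cyclic amide. N9 carries one hydrogen. C8 carries a hydroxyl group and is bonded to N9 on one side and to C2 on the other.

What has to happen? The products are `[H]/[N:9]=[CH:8]/O` and `C[CH:2]=[C:7]=O`. C8-C2 breaks, and N9-C7 breaks. C2-C7 rises to a double bond, and C8-N9 rises to a double bond. The ring falls apart into two fragments, and the reacting atoms form a ring of four atoms at the transition state.

What would you expect from the drawing alone? A forecaster who saw only the structures reasoned that two single bonds must be given up while the new double bonds would be only partly made at the top, and it expected a costly step, eased somewhat by the substituents. The forecaster argued that the nitrogen lone pair should reinforce the amide bond, so that this bond would resist stretching. The forecaster thought that the oxygen and nitrogen on C8 could support positive character there, while the carbonyl group next to C2 could support negative character. On the sequence it therefore expected the carbon-carbon bond to go first and the amide bond second, with the path running over a single top but in two stages. The forecaster judged that the top should lie late.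

Now walk the path. Two conventions for what you are about to hear: bond orders are Wiberg bond orders in the IAO basis and charges are IAO charges, and unless something else is named, an energy here is an electronic energy at B3LYP-D3(BJ)/def2-SVP in the gas phase, and a barrier is counted from the minimum at the reactant end of the path.

Keep your eye on the two breaking bonds of the ring. The calculation finds that at 25% of the stretch of the path in which the bonds change the electronic energy at B3LYP-D3(BJ)/def2-SVP in the gas phase is 29.7 kcal/mol above the minimum at the reactant end of the path, with C8-C2 at 1.90 Å (bond order 0.77), N9-C7 at 1.41 Å (1.04).

Where is the top of the path? According to the calculation, the transition state comes at 72% of the stretch of the path in which the bonds change. On its position: the blind forecast that the transition state would be late holds: judged by how far the bond changes have come, the transition state is late.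

How high is it? The calculation gives a barrier of 53.9 kcal/mol in electronic energy above the minimum at the reactant end of the path at B3LYP-D3(BJ)/def2-SVP in the gas phase. Beside it stands a barrier of 58.5 kcal/mol in electronic energy above the minimum at the reactant end of the path at ωB97M-V/def2-TZVP//B3LYP-D3(BJ)/def2-SVP in the gas phase. On the height: the blind forecast of 37.0 kcal/mol for the barrier in electronic energy above the minimum at the reactant end of the path at B3LYP-D3(BJ)/def2-SVP in the gas phase came out 16.9 kcal/mol too low.

And how do the two breaking bonds stand at that top? The calculation finds that at the transition state, C8-C2 is further along than N9-C7. Along the path, C8-C2 reaches half of its change at 55% of the stretch of the path in which the bonds change, and N9-C7 reaches half of its change at 72% of that stretch. On the sequence: the blind forecast that C8-C2 would change before N9-C7 along the path has the numbers leaning its way: they put C8-C2 ahead, though not by enough on every measure for a firm call. On the shape of the path: the forecast that the path would run in two stages does not hold: along the path the bonds change in one stage.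

Finally, go to the product end and look once more at the same two distances between the fragments. The calculation finds that at 97% of the stretch of the path in which the bonds change the electronic energy at B3LYP-D3(BJ)/def2-SVP in the gas phase is 39.6 kcal/mol above the minimum at the reactant end of the path, with C8-C2 at 2.84 Å (bond order 0.02), N9-C7 at 2.22 Å (0.13).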